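Describe, bond by bond, how nitrous oxide reacts with the alkene `C=C(C)N(C)C(C)=O`, and state the barrier of the step.

Start at the reactant end of the path, where the two partners still have every bond as drawn on the left of `[N-:6]=[N+:7]=[O:5].CC(=O)N(C)[C:8](C)=[CH2:1]>>CC(=O)N(C)[C@@:8]1(C)[O:5][N:7]=[N:6][CH2:1]1`. As drawn, from left to right, this step is a 1,3-dipolar cycloaddition of nitrous oxide to an alkene.

On the left, `[N-:6]=[N+:7]=[O:5]` is a chain of three atoms: N7 stands in the middle, joined to O5 at one end and to N6 at the other. In `CC(=O)N(C)[C:8](C)=[CH2:1]`, C1 is the methylene end of the double bond. C8 is the other end, and it carries a methyl group and the amide nitrogen, which in turn bears a methyl group and an acetyl group. The right side of the drawing joins O5 to C8 and N6 to C1, so two bonds form: O5-C8 and N6-C1. C8-C1 drops to a single bond. O5-N7 drops to a single bond as well. The product `CC(=O)N(C)[C@]1(C)CN=NO1` holds a ring of five atoms. The amide group is drawn alike on both sides.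

What stays open is how O5-C8 and N6-C1 form along the path and how high the path climbs. For the energies, unless the sentence names something else, read every energy as electronic energy at B3LYP-D3(BJ)/def2-SVP in the gas phase and every barrier as measured from the complex of the two partners. For the bonds, by bond order is meant the Wiberg bond order in the IAO basis.

The atoms to watch along the path are O5 and C8 on one side and N6 and C1 on the other. The point at 24% of the stretch of the path in which the bonds change has an electronic energy at B3LYP-D3(BJ)/def2-SVP in the gas phase of 24.8 kcal/mol above the complex of the two partners, with 2.37 Å for O5-C8 (bond order 0.13), 2.13 Å for N6-C1 (0.27).

Where does the transition state lie? 38% of the stretch of the path in which the bonds change lies before the transition state. How far have the bond changes come there? Judged by how far the bond changes have come at the transition state, 37% on average (under 40% early, over 60% late), the transition state is early; the per cent of the stretch says where it lies on the way, which is another measure.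

How high is that transition state? The calculation finds a barrier of 27.2 kcal/mol in electronic energy above the complex of the two partners at B3LYP-D3(BJ)/def2-SVP in the gas phase. Beside it stands a barrier of 32.2 kcal/mol in electronic energy above the complex of the two partners at ωB97M-V/def2-TZVP//B3LYP-D3(BJ)/def2-SVP in the gas phase.

Do O5-C8 and N6-C1 change together or one after the other? Along the path N6-C1 changes before O5-C8. Which of the two has come further at the transition state? N6-C1 is further along than O5-C8 at the transition state. Where along the stretch does each bond pass the middle of its change? N6-C1 has made half of its change by 39% of the stretch of the path in which the bonds change, and O5-C8 has made half of its change by 65% of that stretch. The path has a single stage.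

The bonds to read once more are O5-C8 and N6-C1. The point at 49% of the stretch of the path in which the bonds change has an electronic energy at B3LYP-D3(BJ)/def2-SVP in the gas phase of 25.7 kcal/mol above the complex of the two partners, with 2.17 Å for O5-C8 (bond order 0.31), 1.81 Å for N6-C1 (0.64).

The path goes on beyond the point at 49% of that stretch: the energy there is still 28.0 kcal/mol above the minimum at the product end of the path. The step has a reaction energy of -2.3 kcal/mol in electronic energy between the minima at the two ends of the path at B3LYP-D3(BJ)/def2-SVP in the gas phase.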